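Where is the ring of atoms in which the bonds change? A sceptic reads it off the drawn step before trusting any energy: `FC(F)(F)[C:6]([CH:4]=[CH2:9])=[CH2:7].C/[CH:1]=[CH:5]/C=O>>C[C@@H:1]1[CH2:7][C:6](C(F)(F)F)=[CH:4][CH2:9][C@H:5]1C=O`. At the saddle point, C1, C5, C9, C4, C6 and C7 form a ring of six reacting atoms.

The step drawn here, read from left to right, is a Diels-Alder reaction.

What must change in this ring? C9-C5 forms and C7-C1 forms, which makes two new bonds. In the drawing, C4-C6 rises to a double bond, while C9-C4, C6-C7 and C5-C1 each drop to a single bond. C6 carries the trifluoromethyl group, C5 the formyl group and C1 a methyl group. The transition state is endo, with formyl as the reference group, and s-cis.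

Which level found these structures? The saddle point and the minima on both sides were optimised at B3LYP-D3(BJ)/def2-SVP, and each other level here is a single point on those geometries. What does a barrier from one level leave open? How far does the number differ at each other level, and what is the barrier at each? Before any energy can be trusted, its terms have to be known: the setting, unless another is named: electronic energy, B3LYP-D3(BJ)/def2-SVP, the gas phase, with a barrier measured from the separated molecules.

Start with the shifts, and take the remaining B3LYP levels ahead of the other functional. What does the first single point do? Set against B3LYP-D3(BJ)/def2-SVP, B3LYP/6-31G(d)//B3LYP-D3(BJ)/def2-SVP raises the barrier, counted from the separated molecules, by 10.5 kcal/mol; both barriers are in electronic energy in the gas phase. And the second? Set against B3LYP-D3(BJ)/def2-SVP, B3LYP-D3(BJ)/def2-TZVP//B3LYP-D3(BJ)/def2-SVP raises the barrier, counted from the separated molecules, by 5.0 kcal/mol; both barriers are in electronic energy in the gas phase. The third level still has to be checked. Set against B3LYP-D3(BJ)/def2-SVP, ωB97X-D/6-311+G(d,p)//B3LYP-D3(BJ)/def2-SVP raises the barrier, counted from the separated molecules, by 6.7 kcal/mol; both barriers are in electronic energy in the gas phase.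

A shift is only a difference, so the barriers themselves are still owed. What is the starting figure? The geometry's own level has a barrier of 10.6 kcal/mol at B3LYP-D3(BJ)/def2-SVP in the gas phase, in electronic energy, above the separated molecules. The first single point comes out with a barrier of 21.1 kcal/mol at B3LYP/6-31G(d)//B3LYP-D3(BJ)/def2-SVP in the gas phase, in electronic energy, above the separated molecules. The second shows a barrier of 15.6 kcal/mol at B3LYP-D3(BJ)/def2-TZVP//B3LYP-D3(BJ)/def2-SVP in the gas phase, in electronic energy, above the separated molecules. The third brings a barrier of 17.3 kcal/mol at ωB97X-D/6-311+G(d,p)//B3LYP-D3(BJ)/def2-SVP in the gas phase, in electronic energy, above the separated molecules.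

One question remains: what separates the two ends of the step? The geometry's own level has a reaction energy of -44.1 kcal/mol at B3LYP-D3(BJ)/def2-SVP in the gas phase, in electronic energy, between the separate, relaxed molecules of the two sides. The first single point comes out with a reaction energy of -35.4 kcal/mol at B3LYP/6-31G(d)//B3LYP-D3(BJ)/def2-SVP in the gas phase, in electronic energy, between the separate, relaxed molecules of the two sides. The second shows a reaction energy of -36.1 kcal/mol at B3LYP-D3(BJ)/def2-TZVP//B3LYP-D3(BJ)/def2-SVP in the gas phase, in electronic energy, between the separate, relaxed molecules of the two sides. The third brings a reaction energy of -47.0 kcal/mol at ωB97X-D/6-311+G(d,p)//B3LYP-D3(BJ)/def2-SVP in the gas phase, in electronic energy, between the separate, relaxed molecules of the two sides.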